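`CC[C:6](=O)[O:5]/[C:3](C)=[N:9]/CC(C)C`

Start with the molecule on the left, before any energy. C6 is a carbonyl carbon with an ethyl group on it, and a single bond joins it to O5. O5 is bonded to C3, which also carries a methyl group and a double bond to N9. N9 bears an isobutyl group. Here is the step as drawn: `CC[C:6](=O)[O:5]/[C:3](C)=[N:9]/CC(C)C>>CC[C:6](=O)[N:9](CC(C)C)[C:3](C)=[O:5]`. What do you see on the right? C3 keeps its methyl group and now has a double bond to O5, while N9 is bonded to C3, C6 and the isobutyl group. Which bonds change? N9-C6 forms and O5-C6 breaks. C3-O5 rises to a double bond, and C3-N9 drops to a single bond.

The step drawn here, read from left to right, is a Mumm rearrangement.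

So how high is the barrier? And when you quote it, where does the count start, how does the number respond to the method, and what does the surrounding medium do to it? Take these questions in turn.

What follows is electronic energy at ωB97M-V/def2-TZVP on geometries from B3LYP-D3(BJ)/def2-SVP in the gas phase, with each barrier counted from the reactant at its lowest located minimum, wherever nothing else is named. In the calculation, the saddle point of this step stands at a barrier of 19.4 kcal/mol in electronic energy above the reactant at its lowest located minimum at ωB97M-V/def2-TZVP//B3LYP-D3(BJ)/def2-SVP in the gas phase.

Where else can the count start? The minimum at the reactant end of the path is a starting point of its own. Counted from there, the same saddle point stands at a barrier of 16.2 kcal/mol in electronic energy above the minimum at the reactant end of the path at ωB97M-V/def2-TZVP//B3LYP-D3(BJ)/def2-SVP in the gas phase.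

Now keep the structures and change the method. What becomes of the number? With the saddle point and the minima on both sides kept as optimised at B3LYP-D3(BJ)/def2-SVP, the barrier in electronic energy above the reactant at its lowest located minimum in the gas phase comes to 18.1 kcal/mol at B3LYP-D3(BJ)/def2-SVP, 17.2 kcal/mol at PBE0-D3(BJ)/def2-SVP, 18.6 kcal/mol at ωB97X-D/6-311+G(d,p), 19.3 kcal/mol at ωB97X-D/def2-SVP and 19.4 kcal/mol at ωB97M-V/def2-TZVP.

How does each method compare with the one that produced the geometries? Take them one at a time. With B3LYP-D3(BJ)/def2-SVP as the reference, PBE0-D3(BJ)/def2-SVP//B3LYP-D3(BJ)/def2-SVP moves the barrier, counted from the reactant at its lowest located minimum, by no more than 0.9 kcal/mol, in electronic energy in the gas phase: the two values count as about the same. Next, with B3LYP-D3(BJ)/def2-SVP as the reference, ωB97X-D/6-311+G(d,p)//B3LYP-D3(BJ)/def2-SVP moves the barrier, counted from the reactant at its lowest located minimum, by no more than 0.5 kcal/mol, in electronic energy in the gas phase: the two values count as about the same. The third comparison is a clear shift: with B3LYP-D3(BJ)/def2-SVP as the reference, ωB97X-D/def2-SVP//B3LYP-D3(BJ)/def2-SVP gives a barrier, counted from the reactant at its lowest located minimum, that is 1.2 kcal/mol higher, in electronic energy in the gas phase.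

What about the medium? Four continuum treatments are available, two for each of two solvents. Take the first solvent: the barrier, counted from the reactant at its lowest located minimum, falls by 1.1 kcal/mol on the way from the gas phase into a conductor-like polarizable continuum model of acetonitrile, at B3LYP-D3(BJ)/def2-SVP, in electronic energy. Its second treatment is next: the barrier, counted from the reactant at its lowest located minimum, falls by 1.3 kcal/mol on the way from the gas phase into the SMD (solvation model based on density) continuum model of acetonitrile, at B3LYP-D3(BJ)/def2-SVP, in electronic energy. Now turn to the other solvent: the barrier, counted from the reactant at its lowest located minimum, moves by 0.5 kcal/mol on the way from the gas phase into a conductor-like polarizable continuum model of toluene, at B3LYP-D3(BJ)/def2-SVP, in electronic energy: the two values count as about the same. Its second treatment completes the set: the barrier, counted from the reactant at its lowest located minimum, falls by 1.4 kcal/mol on the way from the gas phase into the SMD (solvation model based on density) continuum model of toluene, at B3LYP-D3(BJ)/def2-SVP, in electronic energy.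

And where does the step lead?

The step has a reaction energy of -17.9 kcal/mol in electronic energy between the minima at the two ends of the path at ωB97M-V/def2-TZVP//B3LYP-D3(BJ)/def2-SVP in the gas phase.

The step shows a reaction energy of -20.6 kcal/mol in electronic energy between the minima at the two ends of the path at B3LYP-D3(BJ)/def2-SVP in the gas phase.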